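Question: for the addition of `C=CC[N+:6](=[CH2:9])[O-:4]` to `C[C:8]#[C:7]C(F)(F)F`, which gives `C=CC[N:6]1[CH2:9][C:7](C(F)(F)F)=[C:8](C)[O:4]1`, describe the bonds that change and follow them along the computed reaction path.

Start with the groups around the reacting atoms. In the first molecule, N6 carries a formal positive charge and three neighbours: the terminal methylene carbon C9, to which it is drawn with a double bond, the oxygen O4, which carries the formal negative charge, and the methylene carbon of an allyl group. The allyl group has a carbon-carbon double bond of its own, but none of its atoms is among the reacting atoms. In the second molecule, C7 and C8 are joined by a triple bond. C7 bears the trifluoromethyl group and C8 bears a methyl group.

The product tells how the two molecules are joined. C9 is attached to C7, the carbon with the trifluoromethyl group, and O4 is attached to C8, the carbon with the methyl group. C9-C7 forms and O4-C8 forms, two new bonds in all. C9-N6 drops to a single bond. C7 and C8, drawn with a triple bond at the start, are drawn with a double bond in the product. The result is a five-membered heterocycle that runs through O4, N6, C9, C7 and C8, with the allyl group still on N6. At the transition state the reacting atoms form a ring of five atoms.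

Four questions are open. Where do the atoms of the two new bonds stand at the reactant end of the path, and where at the product end? Where on the path does the transition state lie? Do the bond changes come in one stage or in several? How high is the barrier?

Two conventions come before the numbers: bond orders are Wiberg bond orders in the IAO basis, and energies are given in electronic energy at B3LYP-D3(BJ)/def2-SVP in the gas phase, unless something else is named, and a barrier is counted from the complex of the two partners.

At the reactant end, look at the distances between C9 and C7 and between O4 and C8. In the calculation, 1% into the stretch of the path in which the bonds change, the electronic energy at B3LYP-D3(BJ)/def2-SVP in the gas phase stands at 5.4 kcal/mol above the complex of the two partners; C9-C7 is 2.73 Å long (bond order 0.05), O4-C8 is 2.56 Å long (0.06).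

The next thing to look for is the top of the energy profile. The path search shows that the transition state comes at 43% of the stretch of the path in which the bonds change, and judged by how far the bond changes have come, the transition state is early. As for the shape of the change, along the path the bonds change in one stage. Each new bond has its own midpoint: C9-C7 reaches half of its change at 54% of the stretch of the path in which the bonds change, and O4-C8 reaches half of its change at 62% of that stretch.

For the height of the top, the path's own level gives a barrier in electronic energy above the complex of the two partners at B3LYP-D3(BJ)/def2-SVP in the gas phase that comes to 12.4 kcal/mol. A single-point energy on the same geometries yields a barrier in electronic energy above the complex of the two partners at ωB97M-V/def2-TZVP//B3LYP-D3(BJ)/def2-SVP in the gas phase that comes to 13.7 kcal/mol.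

What remains is the product end, where the same two contacts and the energy are to be inspected again. There, 97% into the stretch of the path in which the bonds change, the electronic energy at B3LYP-D3(BJ)/def2-SVP in the gas phase stands at 31.9 kcal/mol below the complex of the two partners; C9-C7 is 1.56 Å long (bond order 0.95), O4-C8 is 1.45 Å long (0.99).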